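`C1CC1[N+:8](=[CH2:9])[O-:1].C[N:2]=[CH2:6]`

Let us put a ring of five atoms on the board, O1, N8, C9, N2 and C6, and draw the whole step around it: `C1CC1[N+:8](=[CH2:9])[O-:1].C[N:2]=[CH2:6]>>C[N:2]1[CH2:9][N:8](C2CC2)[O:1][CH2:6]1`. The step drawn here, read from left to right, is a 1,3-dipolar cycloaddition of a nitrone to an imine. Partner A is `[CH2:9]=[N+:8]([O-:1])C1CC1`, which bears O1, N8 and C9, and partner B is `[CH2:6]=[N:2]C`, which bears N2 and C6.

Now we read the drawing. Two bonds form, C9-N2 and O1-C6, and they close the new ring. C9-N8 drops to a single bond, and N2-C6 drops to a single bond. Partner A carries a formal plus charge on N8 and a formal minus charge on O1, and the product carries neither. A cyclopropyl group sits on N8, a methyl group sits on N2, and C9 and C6 are both methylene ends. That leaves us with several open questions. How long are the new bonds at the saddle point? How far has each one come? Which partner gives electrons, and what does it cost to bend each partner into shape?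

Let us take the geometry to begin with. The optimised endo transition state has C9-N2 at 1.91 Å and O1-C6 at 2.21 Å at the transition state. Against these stand C9-N2 measuring 1.46 Å at the product end of the path and O1-C6 measuring 1.45 Å.

To talk about progress we need a scale: charges are IAO charges and bond orders are Wiberg bond orders in the IAO basis, at B3LYP-D3(BJ)/def2-SVP. The bond order of O1-C6 at the transition state, 0.31, is smaller than that of C9-N2, 0.46. The bonds already present in the partners show a C9-N8 bond order of 1.35 at the transition state, an N2-C6 bond order of 1.60 and an N8-O1 bond order of 1.16. As for the share of the whole change, on average the two forming bonds stand at 39% of their change in bond order. Where does this place the saddle point between the two ends of the path? The saddle point is early, and along the path the bonds change in one stage.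

Next we follow the electrons. In the calculation, partner B has given up 0.03 e of charge at the transition state, and partner A has taken up 0.03 e of charge at the transition state.

Before we turn to any energy, we fix the convention: energies are given in electronic energy at ωB97M-V/def2-TZVP//B3LYP-D3(BJ)/def2-SVP in the gas phase, unless something else is named, and a barrier is counted from the separated molecules. What, then, is the price of bending the partners? The electronic distortion energy of partner B at B3LYP-D3(BJ)/def2-SVP in the gas phase, 3.7 kcal/mol, is smaller than that of partner A, 14.8 kcal/mol. Set against that cost, the calculation has an electronic interaction energy of -11.9 kcal/mol between the two distorted partners at the transition state at B3LYP-D3(BJ)/def2-SVP in the gas phase.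

How high is the climb from the two molecules? The calculation gives a barrier in electronic energy above the separated molecules at ωB97M-V/def2-TZVP//B3LYP-D3(BJ)/def2-SVP in the gas phase that comes to 10.9 kcal/mol. And where does the step end? It ends with a -26.6 kcal/mol reaction energy in electronic energy between the separate, relaxed molecules of the two sides at ωB97M-V/def2-TZVP//B3LYP-D3(BJ)/def2-SVP in the gas phase.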